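Start at the reactant end of the path, where every bond stands as drawn in `C[O:3][C:2][CH2:9]C1CCC1`. What is bonded to what here? The carbon C2 has two neighbours, O3 and C9, and carries no hydrogen of its own. O3 also carries a methyl group, so C2 bears a methoxy group. C9 is a methylene carbon: it carries H9, a second hydrogen and a ring substituent.

What stands at the other end? The path ends at `C[O:3]/[CH:2]=[CH:9]\C1CCC1`. Count the atoms on both sides: the same carbons, the same oxygen and the same hydrogens appear in each, so reactant and product are isomers, one molecule on each side of the arrow. The step drawn here, read from left to right, is a 1,2-shift of hydrogen in a singlet carbene.

Which atom moves? H9 alone. It starts on C9 and ends on C2. Two bonds to hydrogen are therefore at stake, and the drawings show both directly: H9-C9 breaks, and H9-C2 forms. One bond forms and one breaks.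

What happens between the two carbons? The link between C9 and C2 is drawn single on the left and double on the right, so C9-C2 rises to a double bond.

And the oxygen? O3-C2 is drawn as a single bond at both ends of the path, and the methyl group stays on O3.

What does each reacting carbon bear in the product? C2 has three neighbours now: the former H9, O3 and C9. C9 has C2, its second hydrogen and the ring. The new double bond thus has the methoxy group at one end and the ring substituent at the other, with one hydrogen on each of its two carbons.

What is that ring? It is a cyclobutane ring, four carbons joined by single bonds, attached through one of them and carrying no other substituent. None of its bonds stands among those that change.

Energies are electronic, at B3LYP-D3(BJ)/def2-SVP in the gas phase, counted from the minimum at the reactant end of the path; how far a bond has come means the share made of its change in Wiberg bond order between the path's two ends. This step's barrier is 20.9 kcal/mol and its reaction energy -42.5 kcal/mol. The saddle point in numbers: H9-C2 1.31 Å (bond order 0.48) and H9-C9 1.36 Å (bond order 0.43).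

At the saddle point the two forming and breaking bonds have come 52% of their way on the mean; its class, 74 steps computed alike, has a median of 48%, with eight of ten from 38% to 52%: this step lies at the upper edge of that span, within a point of its end. These steps split at their median reaction energy, -53.6 kcal/mol: the more downhill half has its saddle points at a median of 44%, the other half at 51%: in this class the bonds have come less far at the saddle points of the more downhill steps; this step is of the less downhill half. Three classes, computed alike and ordered by their median reaction energies, each with that median and, behind it, the median of how far the bonds have come at its saddle points: this step's own class, 74 steps: -53.6 kcal/mol, 48%; 69 steps of the kind a ring closure of an alpha-diazoimine to a 1,2,3-triazole: -21.5 kcal/mol, 20%; 40 steps of the kind an uncatalysed transfer of two hydrogens from an alcohol to a carbonyl group: +5.8 kcal/mol, 51%. Within 10 points of the median of this step's class: there lie eight of ten or more of its steps, and so much a next step of the class has to allow for; less far the more downhill that next step is.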